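In `FC(F)[N+:7]([CH-:8][CH:1]=[CH2:3])=[CH2:2]>>FC(F)[N:7]1[CH:8]=[CH:1][CH2:3][CH2:2]1`, a difluoromethyl group sits on N7, the nitrogen with the positive formal charge in the reactant; N7 is doubly bonded to the methylene end C2 and singly bonded to C8, the carbon with the negative formal charge. The step drawn here, read from left to right, is a 1,5-electrocyclisation of a C-vinyl azomethine ylide. The reactant is an open chain: C8 bears one hydrogen and a vinyl group, whose inner carbon is C1 and whose methylene end is C3. The two reacting ends, C2 and C3, each bear two hydrogens. The product is a neutral five-membered ring of N7, C8, C1, C3 and C2, with the difluoromethyl group on its nitrogen. The new bond on the product side is C2-C3, a carbon-carbon single bond, and no pair of atoms has lost its bond. N7-C2 drops to a single bond, C1-C3 drops to a single bond, and C8-C1 rises to a double bond. By reaction energy is meant the difference between the reactant and the product, each at its lowest located minimum; the geometries come from B3LYP-D3(BJ)/def2-SVP and stay the same at both levels; the energies are electronic, in the gas phase. The reaction energy of this step is -45.6 kcal/mol at B3LYP-D3(BJ)/def2-SVP, -43.5 kcal/mol at B3LYP-D3(BJ)/def2-TZVP, a shift of +2.1 kcal/mol. In this class, with 124 steps counted, the shift has a median of +2.9 kcal/mol, eight of ten from +2.3 kcal/mol to +3.9 kcal/mol; among those counted, this step lies under that span. As to a further step of the class, its reaction energy at B3LYP-D3(BJ)/def2-SVP plus 2.9 kcal/mol stands for the one at B3LYP-D3(BJ)/def2-TZVP, allowing 1.0 kcal/mol, as far as that span reaches from the median; the margin tells how well the one level can stand in for the other in this class, not how accurate either is. For this step the rule yields -45.6 kcal/mol plus 2.9 kcal/mol, that is -42.7 kcal/mol, where B3LYP-D3(BJ)/def2-TZVP gives -43.5 kcal/mol; the difference, 0.8 kcal/mol, is inside the margin; since the margin is the span's longer side, a step beyond the end nearer the median can still lie inside it. B3LYP-D3(BJ)/def2-TZVP puts this step's reaction energy too high: on the same geometries ωB97M-V/def2-TZVP gives -53.7 kcal/mol.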